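The bonds to be made in `C[c:5]1[n:6][n:7][cH:1][n:4][n:8]1.Br[C:11]#[CH:3]>>C[C@:5]12[N:6]=[N:7][C@H:1]([N:4]=[N:8]1)[CH:3]=[C:11]2Br` are C5-C11 and C1-C3, and no bond is broken outright. As drawn, from left to right, this step is a Diels-Alder reaction of an azine with an alkyne. The azine `C[c:5]1[n:6][n:7][cH:1][n:4][n:8]1` is a six-membered ring of four nitrogen atoms and two carbon atoms. Its two carbons, C5 and C1, are linked on one side through the nitrogen pair N6-N7 and on the other through the nitrogen pair N8-N4. C5 carries a methyl group and C1 a hydrogen. The alkyne `[CH:3]#[C:11]Br` has bromine on C11 and hydrogen on C3, and these two carbons share a triple bond. The methyl-bearing C5 is joined to the bromine-bearing C11, and the hydrogen-bearing C1 to the hydrogen-bearing C3. Within the azine ring, C5-N6, C5-N8, N7-C1 and N4-C1 drop to single bonds, while N6-N7 and N8-N4 rise to double bonds. C11-C3 becomes a double bond. The product `C[C@:5]12[N:8]=[N:4][C@H:1]([CH:3]=[C:11]1Br)[N:7]=[N:6]2` is bicyclic: C5 and C1 are bridgeheads joined by three two-atom bridges, each bridge holding one double bond, and each bridgehead now bears four single bonds. Electronic energies in the gas phase, barriers from the separated molecules; both levels on geometries from B3LYP-D3(BJ)/def2-SVP. From B3LYP-D3(BJ)/def2-SVP to B3LYP-D3(BJ)/def2-TZVP this step's barrier goes from 15.5 kcal/mol to 17.9 kcal/mol: by +2.4 kcal/mol. In its class the 182 steps computed alike have a median move of +3.0 kcal/mol; between +2.5 kcal/mol and +4.0 kcal/mol fall eight of ten moves: this step lies under the lower end of that span. The B3LYP-D3(BJ)/def2-TZVP barrier of a next step computed alike is estimated from its B3LYP-D3(BJ)/def2-SVP barrier by adding the class's median, and 1.0 kcal/mol is the allowance: eight of ten or more of the counted steps lay inside. Left as they are, this step's two barriers are 2.4 kcal/mol apart; the sum with the median, 18.5 kcal/mol, is 0.6 kcal/mol off, within the allowance; the allowance is the longer of the span's two sides from the median, so a step beyond the end nearer the median can still lie within the allowance. This step is one of the 182 steps counted.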